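Take the ring of five atoms in which the bonds change, and take it as drawn for the phenoxy member: `N#CC[N:8]=[N+:5]=[N-:2].C[C:7](Oc1ccccc1)=[CH2:4]>>C[C@@:7]1(Oc2ccccc2)[N:8](CC#N)[N:5]=[N:2][CH2:4]1`. Three of those atoms, N8, N5 and N2, belong to `N#CC[N:8]=[N+:5]=[N-:2]`; the other two, C7 and C4, belong to `[CH2:4]=[C:7](C)Oc1ccccc1`. What must change can be read from the drawing. N8-C7 forms and N2-C4 forms, closing the ring. N8-N5 drops to a single bond, and C7-C4 drops to a single bond. Every member shares these atoms, the same partner with its cyano group on the carbon attached to N8, and a methyl group on C7. C4 is a methylene end in each.

What, then, differs? The group on C7, an atom of the ring itself. In `[CH2:4]=[C:7](C)Oc1ccccc1` and `[CH2:4]=[C:7](C)OC(C)(C)C`, the phenoxy and tert-butoxy members, that group reaches C7 through an oxygen atom. In `[CH2:4]=[C:7](C)C1CCCC1` and `[CH2:4]=[C:7](C)C1CCC1`, the cyclopentyl and cyclobutyl members, it reaches C7 through a ring carbon. The drawings give two pairs. Does that split appear anywhere in the energies? A drawing cannot answer that.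

What has to be known next is the height of the climb to the transition state. The convention needs fixing ahead of any number: unless something else is named, barriers are counted from the separated molecules and given in electronic energy, in the gas phase, at ωB97M-V/def2-TZVP//B3LYP-D3(BJ)/def2-SVP. Start with the two groups attached through oxygen: the barrier in electronic energy above the separated molecules at ωB97M-V/def2-TZVP//B3LYP-D3(BJ)/def2-SVP in the gas phase for the tert-butoxy member, 16.7 kcal/mol, is lower than that for the phenoxy member, 17.9 kcal/mol. Does the step across to the ring-carbon groups open a gap? Set tert-butoxy beside cyclopentyl: the barrier in electronic energy above the separated molecules at ωB97M-V/def2-TZVP//B3LYP-D3(BJ)/def2-SVP in the gas phase for the tert-butoxy member, 16.7 kcal/mol, and that for the cyclopentyl member, 17.4 kcal/mol, are about the same. The two ring-carbon groups then stand side by side: the barrier in electronic energy above the separated molecules at ωB97M-V/def2-TZVP//B3LYP-D3(BJ)/def2-SVP in the gas phase for the cyclopentyl member, 17.4 kcal/mol, and that for the cyclobutyl member, 18.0 kcal/mol, are about the same. How wide is the whole series? The four members span a range of 1.3 kcal/mol between the lowest and the highest value of the barrier in electronic energy above the separated molecules at ωB97M-V/def2-TZVP//B3LYP-D3(BJ)/def2-SVP in the gas phase in the series.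

A barrier alone leaves the end of the step unknown. Where does each member finish relative to its separated molecules? The calculation puts the two members joined through oxygen at a reaction energy of -32.7 kcal/mol in electronic energy between the separate, relaxed molecules of the two sides at ωB97M-V/def2-TZVP//B3LYP-D3(BJ)/def2-SVP in the gas phase for the phenoxy member and at a reaction energy of -31.1 kcal/mol in electronic energy between the separate, relaxed molecules of the two sides at ωB97M-V/def2-TZVP//B3LYP-D3(BJ)/def2-SVP in the gas phase for the tert-butoxy member. For the two joined through a ring carbon, the values are a reaction energy of -34.1 kcal/mol in electronic energy between the separate, relaxed molecules of the two sides at ωB97M-V/def2-TZVP//B3LYP-D3(BJ)/def2-SVP in the gas phase for the cyclopentyl member and a reaction energy of -33.5 kcal/mol in electronic energy between the separate, relaxed molecules of the two sides at ωB97M-V/def2-TZVP//B3LYP-D3(BJ)/def2-SVP in the gas phase for the cyclobutyl member.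

Energies leave open what the forming bonds look like at the saddle point. The yardstick for that needs stating: bond orders are Wiberg bond orders in the IAO basis, at B3LYP-D3(BJ)/def2-SVP. Where along the path does the transition state stand? The transition state is early in all four members. How much of the bond change does that cover? For the members with oxygen on C7, the two forming bonds have made 34% of their change in bond order on average at the transition state of the phenoxy member, and the two forming bonds have made 32% of their change in bond order on average at the transition state of the tert-butoxy member. For the other two, the two forming bonds have made 33% of their change in bond order on average at the transition state of the cyclopentyl member, and the two forming bonds have made 33% of their change in bond order on average at the transition state of the cyclobutyl member.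

An average can hide two unequal bonds, and each one needs its own look. How long is N8-C7 at the transition state? In rising order of the length of N8-C7 at the transition state: the cyclopentyl member, 2.25 Å, and the cyclobutyl member, 2.26 Å, about the same; the phenoxy member, 2.34 Å; the tert-butoxy member, 2.40 Å. And N2-C4? In rising order of the length of N2-C4 at the transition state: the phenoxy member, 2.00 Å, and the tert-butoxy member, 2.02 Å, about the same; the cyclobutyl member, 2.10 Å, and the cyclopentyl member, 2.10 Å, about the same. Which of the two bonds has come further where oxygen sits on C7? N2-C4 is further along than N8-C7 at the transition state of the phenoxy member, and N2-C4 is further along than N8-C7 at the transition state of the tert-butoxy member. One number remains to be asked for: how evenly do the two bonds change in each member? In rising order of the synchronicity at the transition state: the tert-butoxy member, 0.59; the phenoxy member, 0.65; the cyclobutyl member, 0.82, and the cyclopentyl member, 0.82, about the same.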